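`CC(=O)c1ccc([C:8]2=[C:9](C)[CH2:3][C:7](=[O:4])[CH2:6]2)cc1`

The bonds to settle are the two that join C7 to C3 and to C6, in this reaction: `CC(=O)c1ccc([C:8]2=[C:9](C)[CH2:3][C:7](=[O:4])[CH2:6]2)cc1>>CC(=O)c1ccc([C:8]([C:9](C)=[CH2:3])=[CH2:6])cc1.[C-:7]#[O+:4]`. The step drawn here, read from left to right, is a cheletropic loss of carbon monoxide from a cyclic ketone to a diene.

The starting ketone, `CC(=O)c1ccc([C:8]2=[C:9](C)[CH2:3][C:7](=[O:4])[CH2:6]2)cc1`, is a ring of five carbons. C7 carries the carbonyl oxygen O4, and its two neighbours in the ring, C3 and C6, are methylene carbons. C3 is bonded to C9, C6 is bonded to C8, and C8 and C9 share the ring's double bond. C9 carries a methyl group. C8 carries a benzene ring, and that benzene ring has an acetyl group at the position opposite C8.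

Two bonds break: C3-C7 and C6-C7. No bond forms between atoms that were apart. C7 leaves with O4 as carbon monoxide, `[C-:7]#[O+:4]`, drawn with a negative charge on C7, a positive charge on O4 and a triple bond between them, where the ketone has a double bond. In the four-carbon chain left behind, C3-C9 rises to a double bond, C8-C6 rises to a double bond, and C9-C8 drops to a single bond. The organic product, `[CH2:3]=[C:9](C)[C:8](=[CH2:6])c1ccc(C(C)=O)cc1`, is the diene with C3 and C6 as its methylene ends.

The barriers told here are electronic energies, all at B3LYP-D3(BJ)/def2-SVP; no structure was relaxed in a solvent model: each such model acts on the gas-phase geometries as they are; the zero of every barrier is the reactant at its lowest located minimum. For this step a barrier of 56.1 kcal/mol in the gas phase stands beside one of 57.4 kcal/mol in a conductor-like polarizable continuum model of toluene; that makes a shift of +1.3 kcal/mol. In the class as counted, 453 steps, the median shift of the barrier is +1.1 kcal/mol; eight of ten lie between +0.6 kcal/mol and +1.4 kcal/mol; this step belongs to those counted and lies within that span. Turning to a further step of this class, the barrier in the gas phase plus 1.1 kcal/mol serves as the estimate of the one in the conductor-like model of toluene; the margin that goes with the estimate is 0.5 kcal/mol, the farthest that the span runs from its median; such a margin leaves the continuum model's own error aside. On the present step 56.1 kcal/mol plus 1.1 kcal/mol comes out at 57.2 kcal/mol; the calculation in the conductor-like model of toluene gives 57.4 kcal/mol, so that 0.2 kcal/mol lies between the two, inside the margin; the barrier in the gas phase, left as it is, lies 1.3 kcal/mol from the value computed in the conductor-like model of toluene.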